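`c1csc([C:6]#[N+:4][O-:2])c1.COC[CH:1]=[CH2:3]`

I start with five atoms: C6, N4, O2, C1 and C3. They make the ring in which the bonds change. The step as drawn is `c1csc([C:6]#[N+:4][O-:2])c1.COC[CH:1]=[CH2:3]>>COC[C@H:1]1[O:2][N:4]=[C:6](c2cccs2)[CH2:3]1`.

As drawn, from left to right, this step is a 1,3-dipolar cycloaddition of a nitrile oxide to an alkene.

I read the partners. In `[O-:2][N+:4]#[C:6]c1cccs1`, C6 carries the thiophene ring and is triply bonded to N4, and N4 carries O2. In `[CH2:3]=[CH:1]COC`, C1 and C3 share the double bond. C1 carries the methoxymethyl group, and C3 is the bare methylene end. Two bonds form: C6-C3 and O2-C1. C3-C1 drops to a single bond, and C6-N4 drops to a double bond. The new five-membered ring holds C1, O2, N4, C6 and C3.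

Now the open questions. How high is the saddle point between these two ends? I have one saddle point and several ways to quote it, so which number do I mean when I say the barrier? How does that number move when I change the kind of energy? And how does it move when I change the method on the same geometries?

I fix a convention before any energy: here the level is ωB97M-V/def2-TZVP//B3LYP-D3(BJ)/def2-SVP in the gas phase, energies are told in electronic energy and a barrier is measured from the separated molecules, save where something else is named. On that footing the calculation places the saddle point at a barrier of 13.4 kcal/mol above the separated molecules, in electronic energy at ωB97M-V/def2-TZVP//B3LYP-D3(BJ)/def2-SVP in the gas phase.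

I go through the kinds of energy one at a time. Zero-point energy is the vibrational energy that a molecule keeps even in its lowest state, and bare electronic energy leaves it out. With that term included, I have a barrier of 14.4 kcal/mol above the separated molecules, in electronic energy with zero-point energy at ωB97M-V/def2-TZVP//B3LYP-D3(BJ)/def2-SVP in the gas phase. Enthalpy is next, and it comes to a barrier of 14.0 kcal/mol above the separated molecules, in enthalpy at ωB97M-V/def2-TZVP//B3LYP-D3(BJ)/def2-SVP in the gas phase.

Free energy is the next switch. Here the calculation arrives at a barrier of 26.3 kcal/mol above the separated molecules, in free energy (harmonic, 1 atm) at ωB97M-V/def2-TZVP//B3LYP-D3(BJ)/def2-SVP in the gas phase. Now I swap the treatment of the low modes. That leaves me with a barrier of 27.6 kcal/mol above the separated molecules, in free energy (low modes after Grimme, 1 atm) at ωB97M-V/def2-TZVP//B3LYP-D3(BJ)/def2-SVP in the gas phase.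

The standard state remains. With harmonic modes, I write down a barrier of 24.4 kcal/mol above the separated molecules, in free energy (harmonic, 1 M) at ωB97M-V/def2-TZVP//B3LYP-D3(BJ)/def2-SVP in the gas phase. With the other treatment of the low modes, I write down a barrier of 25.7 kcal/mol above the separated molecules, in free energy (low modes after Grimme, 1 M) at ωB97M-V/def2-TZVP//B3LYP-D3(BJ)/def2-SVP in the gas phase.

Next I keep the structures as they are and change only the method. On the geometries optimised at B3LYP-D3(BJ)/def2-SVP, the saddle point's and those of the minima on both sides, the barrier in electronic energy above the separated molecules in the gas phase comes to 8.7 kcal/mol at B3LYP-D3(BJ)/def2-SVP, 14.1 kcal/mol at M06-2X/6-311+G(d,p), 16.2 kcal/mol at M06-2X/def2-TZVP, 12.4 kcal/mol at ωB97X-D/def2-SVP and 13.4 kcal/mol at ωB97M-V/def2-TZVP.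

I take each shift in turn, measured against the method of the geometry. Going from B3LYP-D3(BJ)/def2-SVP to ωB97X-D/def2-SVP//B3LYP-D3(BJ)/def2-SVP, in electronic energy in the gas phase, raises the barrier, counted from the separated molecules, by 3.7 kcal/mol. Going from B3LYP-D3(BJ)/def2-SVP to M06-2X/6-311+G(d,p)//B3LYP-D3(BJ)/def2-SVP, in electronic energy in the gas phase, raises the barrier, counted from the separated molecules, by 5.4 kcal/mol. Going from B3LYP-D3(BJ)/def2-SVP to M06-2X/def2-TZVP//B3LYP-D3(BJ)/def2-SVP, in electronic energy in the gas phase, raises the barrier, counted from the separated molecules, by 7.5 kcal/mol.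

Where does the step lead? The step ends with a reaction energy that comes to -47.1 kcal/mol between the minima at the two ends of the path, in electronic energy at ωB97M-V/def2-TZVP//B3LYP-D3(BJ)/def2-SVP in the gas phase. The same path shows a reaction energy that comes to -37.7 kcal/mol between the minima at the two ends of the path, in electronic energy at B3LYP-D3(BJ)/def2-SVP in the gas phase.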